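`C/[N+:5]([O-:4])=[CH:1]/C1CC1.CC[C:9]#[CH:8]`

Let us start with what sits on the reacting atoms. On one side we have C1, which carries one hydrogen and a cyclopropyl group, a three-membered ring, and is double-bonded to N5. N5 carries a methyl group and O4, with a formal positive charge on N5 and a formal negative charge on O4. On the other side we have an alkyne: C8 carries its hydrogen, and C9 carries an ethyl group. Here is the reaction as drawn: `C/[N+:5]([O-:4])=[CH:1]/C1CC1.CC[C:9]#[CH:8]>>CC[C:9]1=[CH:8][C@@H:1](C2CC2)[N:5](C)[O:4]1`.

As drawn, from left to right, this step is a 1,3-dipolar cycloaddition of a nitrone to an alkyne.

Reading across the arrow, C1-C8 forms and O4-C9 forms, and C1-N5 drops to a single bond. C8-C9 stands as a double bond in the product, inside a five-membered ring of O4, N5, C1, C8 and C9.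

We optimise the saddle point, where the reacting atoms form a ring of five atoms, and the minima on both sides at B3LYP-D3(BJ)/def2-SVP. Every other level here is a single point on those structures. How high is the barrier at the geometry's own level? And what do the other levels give on those same structures?

Unless something else is named, an energy here is an electronic energy at B3LYP-D3(BJ)/def2-SVP in the gas phase and a barrier is counted from the separated molecules. For the climb to the saddle point, the calculation gives a barrier that comes to 8.9 kcal/mol in electronic energy above the separated molecules at B3LYP-D3(BJ)/def2-SVP in the gas phase. Across the whole step we find a -49.4 kcal/mol reaction energy in electronic energy between the separate, relaxed molecules of the two sides at B3LYP-D3(BJ)/def2-SVP in the gas phase.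

We take the basis set next. What do we get from B3LYP-D3(BJ)/def2-TZVP? This single point yields a barrier that comes to 14.0 kcal/mol in electronic energy above the separated molecules at B3LYP-D3(BJ)/def2-TZVP//B3LYP-D3(BJ)/def2-SVP in the gas phase. For the whole step it has a -41.1 kcal/mol reaction energy in electronic energy between the separate, relaxed molecules of the two sides at B3LYP-D3(BJ)/def2-TZVP//B3LYP-D3(BJ)/def2-SVP in the gas phase. With B3LYP-D3(BJ)/def2-SVP as the reference, B3LYP-D3(BJ)/def2-TZVP//B3LYP-D3(BJ)/def2-SVP gives a barrier, counted from the separated molecules, that is 5.1 kcal/mol higher, in electronic energy in the gas phase.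

Now we write up B3LYP/6-31G(d) on the board. Here the climb comes out as a barrier that comes to 15.3 kcal/mol in electronic energy above the separated molecules at B3LYP/6-31G(d)//B3LYP-D3(BJ)/def2-SVP in the gas phase. The two sides of the arrow stand apart by a -44.2 kcal/mol reaction energy in electronic energy between the separate, relaxed molecules of the two sides at B3LYP/6-31G(d)//B3LYP-D3(BJ)/def2-SVP in the gas phase. With B3LYP-D3(BJ)/def2-SVP as the reference, B3LYP/6-31G(d)//B3LYP-D3(BJ)/def2-SVP gives a barrier, counted from the separated molecules, that is 6.4 kcal/mol higher, in electronic energy in the gas phase.

What about another functional, with its own basis set, M06-2X/6-311+G(d,p)? The single point on our structures has a barrier that comes to 13.4 kcal/mol in electronic energy above the separated molecules at M06-2X/6-311+G(d,p)//B3LYP-D3(BJ)/def2-SVP in the gas phase. For the whole step we read a -47.9 kcal/mol reaction energy in electronic energy between the separate, relaxed molecules of the two sides at M06-2X/6-311+G(d,p)//B3LYP-D3(BJ)/def2-SVP in the gas phase. With B3LYP-D3(BJ)/def2-SVP as the reference, M06-2X/6-311+G(d,p)//B3LYP-D3(BJ)/def2-SVP gives a barrier, counted from the separated molecules, that is 4.5 kcal/mol higher, in electronic energy in the gas phase.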